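Question: for the step `[H]/N=[C:9](C(C)=CN)\[C:2](=[N:4]\[H])[NH2:7]>>[H]/N=[C:9](/C(C)=C\N)[NH:4][C-:2]=[NH2+:7]`, how high is the barrier, how long are the two changing sigma bonds at the saddle point, and where does the transition state lie between the two sides?

The forecaster could see the drawn structures, the list of bonds that change, the level and the medium; it could see no number of the calculation. The drawings themselves say this. In the reactant `[H]/N=[C:9](C(C)=CN)\[C:2](=[N:4]\[H])[NH2:7]`, C9 is bonded to C2, and C2 carries a double bond to N4 and the amino group N7. In the product `[H]/N=[C:9](/C(C)=C\N)[NH:4][C-:2]=[NH2+:7]`, C9 is bonded to N4, and C2 is drawn with a negative formal charge beside a positively charged N7. So C9-N4 forms and C9-C2 breaks, and the three atoms C9, C2 and N4 make up a ring of three atoms at the transition state.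

The forecaster reasoned that the reactant is a delocalised and comfortable molecule, and that the product is an amino-substituted carbene. It reasoned that a strong carbon-carbon bond is given up for a carbon-nitrogen single bond, and that the remaining carbon would be left with two sigma partners and a lone pair. The forecaster thought that the amino nitrogen would stabilise this carbon, but that this could not make good the cost. The product was therefore expected to lie high above the reactant. The forecaster assumed that the reverse shift would need only a small intrinsic barrier, so it expected the forward barrier to be governed by the cost of the reaction and to be very high. The forecaster concluded that the transition state should be late. The forming carbon-nitrogen contact was expected to be only somewhat stretched beyond a single bond. The carbon-carbon bond was expected to be strongly stretched yet still held by the bridging arrangement.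

Now the geometry. The calculation gives, in the three-membered ring, C9-N4 at 1.68 Å and C9-C2 at 1.69 Å at the transition state. For what follows, charges are IAO charges and bond orders are Wiberg bond orders in the IAO basis, at B3LYP-D3(BJ)/def2-SVP on the data set's geometries. The calculation gives C9-N4 with a bond order of 0.58 at the transition state and C9-C2 with a bond order of 0.61. On how far each has come: C9-N4 has made 54% of its change in bond order, and C9-C2 has made 35% of its change in bond order. On the mean of the two: the two forming and breaking bonds have made 45% of their change in bond order on average. The two flanking bonds of C2 appear as C2-N7 with a bond order of 1.34 and C2-N4 with a bond order of 1.44.

Next the energies, for which the level is B3LYP-D3/TZVP in the gas phase and the energies are given in electronic energy, unless something else is named; a barrier is counted from the reactant as the data set optimised it on its own. The energies are the RGD1 data set's own, at B3LYP-D3/TZVP; the set assigned the saddle point to this reaction with a trained classifier and reports no path followed from it at a DFT level; bond orders and charges are ours, at B3LYP-D3(BJ)/def2-SVP on the data set's geometries. The calculation gives a barrier of 63.7 kcal/mol in electronic energy at B3LYP-D3/TZVP in the gas phase (above the reactant as the data set optimised it on its own). Between the two sides it gives a reaction energy of 23.0 kcal/mol in electronic energy at B3LYP-D3/TZVP in the gas phase (between the molecules of the two sides, each as the data set optimised it on its own). For the way back it gives a 40.7 kcal/mol reverse barrier in electronic energy at B3LYP-D3/TZVP in the gas phase (above the product as the data set optimised it on its own). At this level the reverse barrier is higher than the small one the forecaster assumed, and makes up more of the forward barrier than the cost of the reaction does.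

The verdicts, item by item. On the barrier: the blind forecast of 70.0 kcal/mol for the barrier in electronic energy at B3LYP-D3/TZVP in the gas phase (above the reactant as the data set optimised it on its own) came out 6.3 kcal/mol too high. On the forming bond: the blind forecast of 1.65 Å for C9-N4 at the transition state came out 0.03 Å too short, which counts as a hit. On the breaking bond: the forecast of 1.95 Å for C9-C2 came out 0.26 Å too long. On the position of the saddle point: the blind forecast that the transition state would be late does not hold: the transition state is central.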